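At what point of its path does the saddle point of the step `O=[C:2]([N:3]=[N+:1]=[N-:4])[CH:9]1CC1>>[N:4]#[N:1].O=[C:2]=[N:3][CH:9]1CC1` lie, and where does that place the step among others of its class?

The answer begins with the bonds: C9-N3 has to be made, and C9-C2 and N3-N1 have to be broken. Two further bonds change their order: C2-N3 rises to a double bond, and N1-N4 becomes the triple bond of the dinitrogen molecule.

The reactant is the acyl azide `[N-]=[N+]=NC(=O)C1CC1`. The products are dinitrogen, `N#N`, and the isocyanate `O=C=NC1CC1`.

The step drawn here, read from left to right, is a Curtius rearrangement.

Read from the labels, the reactant has a carbonyl carbon, C2, that carries the oxygen, the azide chain through N3 and the ring carbon C9. The azide chain runs from N3 through N1 to N4. N3 is bonded to C2 and N1, N1 bears the formal positive charge, and N4 bears the formal negative charge.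

The group that changes its place is a cyclopropyl group, a ring of three carbons joined to the rest of the molecule through C9. C9 bears one hydrogen and has two methylene neighbours in the ring. The hydrogen and both methylene groups stay on C9 from one side of the arrow to the other, and the ring is the same on both sides as drawn. What changes at C9 is its partner outside the ring: it starts on C2 and ends on N3.

C2 keeps its oxygen throughout and carries no other substituent, and N3 carries none in the reactant beyond the two atoms of its chain. On the product side, N3 is bonded to C2 and C9, and C2 stands between N3 and the oxygen, with a double bond to each. N1 and N4 leave as a neutral molecule, and neither product has a formal charge. All five bond changes belong to this one step as drawn.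

A bond's progress is the share made of its change in Wiberg bond order from end to end of the path; the energies, electronic, in the gas phase, at B3LYP-D3(BJ)/def2-SVP, count from the minimum at the reactant end of the path.

40.7 kcal/mol up to the saddle point, -42.5 kcal/mol from end to end of the path.

At the saddle point C9-N3 measures 2.14 Å (bond order 0.18), C9-C2 measures 1.57 Å (bond order 0.79) and N3-N1 measures 1.80 Å (bond order 0.48).

There the three forming and breaking bonds have come 35% of their way on the mean; in its class, 165 steps computed alike, the median is 35% and eight of ten lie between 33% and 36%: this step lies at that median.

Halved at the median of their reaction energies, -47.7 kcal/mol, these steps show a median of 35% at the saddle points of the more downhill half and of 35% in the other half: within a point of each other: in this class the two halves do not part; this step is of the less downhill half.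

Beside two other classes computed alike, from the most downhill on, each with its median reaction energy and the median of how far the bonds have come at its saddle points: this step's own class, 165 steps: -47.7 kcal/mol, 35%; 36 steps of the kind a transfer of two hydrogens from an amine borane to an imine: -19.1 kcal/mol, 38%; 71 steps of the kind a 1,3-dipolar cycloaddition of nitrous oxide to an alkene: +0.9 kcal/mol, 42%.

Within 2 points of the median of this step's class: there lie eight of ten or more of its steps, and so much a next step of the class has to allow for. With the geometries unchanged, a better level, ωB97M-V/def2-TZVP, gives this step a barrier of 31.8 kcal/mol. For steps of this kind ωB97M-V/def2-TZVP puts the reaction energy about 8 kcal/mol lower than B3LYP-D3(BJ)/def2-SVP does, which would make it about -50 kcal/mol for this step. At ωB97M-V/def2-TZVP the median reaction energy for this step's class would be about -56 kcal/mol in place of -47.7 kcal/mol. At ωB97M-V/def2-TZVP the median reaction energy for the 1,3-dipolar cycloaddition of nitrous oxide to an alkene would be about -5 kcal/mol in place of +0.9 kcal/mol, so over half of the steps counted for it are downhill, not uphill.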